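`C[C:9](C)=[CH:7][N+](=O)[O-].CC(C)[C:1](=[O:3])[O:10][OH:5]>>C[C:9]1(C)[C@@H:7]([N+](=O)[O-])[O:5]1.CC(C)[C:1]([OH:3])=[O:10]`

`C[C:9](C)=[CH:7][N+](=O)[O-].Fc1ccc([C:1](=[O:3])[O:10][OH:5])cc1>>C[C:9]1(C)[C@@H:7]([N+](=O)[O-])[O:5]1.Fc1ccc([C:1]([OH:3])=[O:10])cc1`

Taken from left to right as drawn, each of the two reactions is an epoxidation of an alkene by a peracid (the Prilezhaev reaction).

The isopropyl member and the 4-fluorophenyl member share one alkene on the left-hand side: C9 carries two methyl groups and a double bond to C7, and C7 carries the nitro group and one hydrogen. Its partner in each reaction is a peracid, in which C1 holds a double bond to O3 and a single bond to O10, O10 is bonded to O5, and O5 carries H5. The right-hand side of both reactions holds one and the same three-membered ring of two carbons and one oxygen, bearing the nitro group and the two methyl groups, beside a carboxylic acid. Three bonds are new on the right-hand side: C9-O5 and C7-O5 close the ring, and H5-O3 forms on the acid. Two are gone: O5-H5 breaks and O5-O10 breaks. C9-C7 drops to a single bond, C1-O3 drops to a single bond, and O10-C1 rises to a double bond. The one group that differs is the group on C1: an isopropyl group in the isopropyl member, a 4-fluorophenyl group in the 4-fluorophenyl member. C1 is itself an atom whose bonds change, so on the left-hand side the group stands directly on such an atom, and on the right-hand side it stands on that same C1, now the acid carbon. The fluorine sits further off, at the phenyl ring position opposite the carbon bonded to C1.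

Right-hand side less left-hand side, taken between the separate, relaxed molecules of the two sides: that is either member's reaction energy; which member has the lower, that is the more negative, reaction energy is said only for differences above 1.0 kcal/mol; neither the kind of energy nor the medium changes: each number is an electronic reaction energy in the gas phase; reactants and products keep the structures optimised at B3LYP-D3(BJ)/def2-SVP, at whichever level their energy is computed.

At B3LYP-D3(BJ)/def2-SVP the isopropyl member shows a reaction energy of -49.0 kcal/mol, the 4-fluorophenyl member one of -50.0 kcal/mol: too close to call, the difference being 1.0 kcal/mol.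

The isopropyl member's reaction energy at ωB97M-V/def2-TZVP amounts to -51.3 kcal/mol, the 4-fluorophenyl member's to -52.5 kcal/mol; the difference comes to 1.2 kcal/mol, and the lower value belongs to the 4-fluorophenyl member.

On paper, the 4-fluorophenyl member's reaction forwards and the isopropyl member's backwards add up to an exchange, whose energy is the 4-fluorophenyl member's reaction energy less the isopropyl member's.

The shifts from B3LYP-D3(BJ)/def2-SVP to ωB97M-V/def2-TZVP are -2.3 kcal/mol (the isopropyl member) and -2.5 kcal/mol (the 4-fluorophenyl member); the difference was -1.0 kcal/mol and becomes -1.2 kcal/mol: a change of 0.2 kcal/mol.

From 492 reactions of this class 756 pairs were formed and counted: one reaction energy shifts by 1.8 kcal/mol and a pair's difference by 0.2 kcal/mol (median sizes); in eight pairs out of ten the difference changes by 0.5 kcal/mol at most; for the 418 pairs that can be ranked at B3LYP-D3(BJ)/def2-SVP, the ranking at ωB97M-V/def2-TZVP is the same in 390, reversed in none and too close to call in 28; this pair was itself counted for the class.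

For one more pair from the class, take the difference as it stands at B3LYP-D3(BJ)/def2-SVP and use that value at ωB97M-V/def2-TZVP: eight pairs out of ten stay within 0.5 kcal/mol; the ranking is kept in 390 of 418 ranked pairs; for a single reaction energy the median shift is 1.8 kcal/mol: at least twice a difference's 0.2 kcal/mol; whether either level is right in itself, these counts do not say.

For this pair the rule is off by 0.2 kcal/mol, a miss within the 0.5 kcal/mol that covers eight pairs in ten; and a ranking is possible at ωB97M-V/def2-TZVP (the 4-fluorophenyl member lower) but not at B3LYP-D3(BJ)/def2-SVP.

How often such an estimate holds was counted on some computed cases of the class; for further cases it may hold less often.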